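`CCC(=O)[N-:3][N+:6](C)=[CH2:2].CS[C:8]#[CH:5]>>CCC(=O)[N:3]1[N:6](C)[CH2:2][C:8](SC)=[CH:5]1`

`CCC(=O)[N-:3][N+:6](C)=[CH2:2].C[C:8]#[CH:5]>>CCC(=O)[N:3]1[N:6](C)[CH2:2][C:8](C)=[CH:5]1`

Each of the two reactions drawn here, read from left to right, is a 1,3-dipolar cycloaddition of an azomethine imine to an alkyne.

What stays the same in the methylthio member and the methyl member is the azomethine imine `[CH2:2]=[N+:6](C)[N-:3]C(=O)CC`. Its methylene carbon, C2, is double-bonded to N6, which carries a methyl group and the formal plus charge. Next to N6 stands N3, with the formal minus charge and a propanoyl group. The other partner in each case is a terminal alkyne, with a hydrogen on C5 and the varied group on C8. The bond changes are shared by both reactions. C2-C8 forms and N3-C5 forms. C2-N6 drops to a single bond, and C8-C5 drops to a double bond. No bond is drawn as breaking. The one change sits on C8: the methylthio member has a sulfur there, bearing a methyl group, in `[CH:5]#[C:8]SC`, and the methyl member has a methyl group there, in `[CH:5]#[C:8]C`. C8 takes a new bond, and the group stands directly on it. The products are `CCC(=O)[N:3]1[CH:5]=[C:8](SC)[CH2:2][N:6]1C` for the methylthio member and `CCC(=O)[N:3]1[CH:5]=[C:8](C)[CH2:2][N:6]1C` for the methyl member. Each is neutral and holds a five-membered ring with two nitrogens side by side. Around that ring run N3, N6, C2, C8 and C5.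

Both members' barriers are counted from the separated molecules; the kind of energy and the medium stay the same throughout: electronic energy, in the gas phase; which barrier is the lower is said only for gaps over 1.0 kcal/mol; the geometries come from B3LYP-D3(BJ)/def2-SVP for both levels. For the methylthio member the barrier at B3LYP/def2-SVP is 13.0 kcal/mol, for the methyl member it is 17.6 kcal/mol; the gap is 4.6 kcal/mol, and the lower barrier is the methylthio member's. At B3LYP-D3(BJ)/def2-SVP, the methylthio member has a barrier of 5.3 kcal/mol and the methyl member one of 10.4 kcal/mol; the gap is 5.1 kcal/mol, and the lower barrier is the methylthio member's. The barriers move by -7.7 kcal/mol for the methylthio member and by -7.2 kcal/mol for the methyl member between B3LYP/def2-SVP and B3LYP-D3(BJ)/def2-SVP; with its sign, as the methyl member's barrier less the methylthio member's, the gap reads +4.6 kcal/mol and then +5.1 kcal/mol: a move of 0.5 kcal/mol. Across 99 counted pairs of 121 reactions in this class, by size, the median move is 8.1 kcal/mol for a barrier and 0.5 kcal/mol for a gap, and eight gaps of ten move by 0.9 kcal/mol or less; where the gap is called at B3LYP/def2-SVP, in 69 pairs, the order holds at B3LYP-D3(BJ)/def2-SVP in 63, turns in none and is too close to call in 6; this pair is among those counted. Should a further pair of this class come up, the gap at B3LYP-D3(BJ)/def2-SVP is usually found within 0.9 kcal/mol of the gap at B3LYP/def2-SVP; the barriers themselves move at least twice as far: 8.1 kcal/mol in the median against 0.5 kcal/mol; none of these numbers says how accurate either level is. This pair's own move of the gap, 0.5 kcal/mol, lies within the 0.9 kcal/mol that covers eight cases of ten; the pair's order holds: the methylthio member has the lower barrier at B3LYP/def2-SVP and at B3LYP-D3(BJ)/def2-SVP.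

How often such an estimate holds was counted on some computed cases of the class; for further cases it may hold less often.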